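Bonds to settle in `[N-:9]=[N+:3]=[O:2].C[Si](C)(C)O[CH:7]=[CH2:4]>>C[Si](C)(C)O[C@@H:7]1[N:9]=[N:3][O:2][CH2:4]1`: O2-C4 and N9-C7 are the two new ones. O2-N3 drops to a single bond, and C4-C7 drops to a single bond as well. The step drawn here, read from left to right, is a 1,3-dipolar cycloaddition of nitrous oxide to an alkene. Nitrous oxide, `[N-:9]=[N+:3]=[O:2]`, is drawn as a chain of three atoms: N9 at one end with a formal minus charge, N3 in the middle with a formal plus charge, O2 at the other end, with double bonds along the chain. The alkene, `C[Si](C)(C)O[CH:7]=[CH2:4]`, is a trimethylsilyl vinyl ether: C7 carries one hydrogen and the oxygen of the trimethylsilyloxy group, and C4 is a methylene end with two hydrogens. The product, `C[Si](C)(C)O[C@@H:7]1[N:9]=[N:3][O:2][CH2:4]1`, has a new five-membered ring, running O2, N3, N9, C7, C4 and back to O2, and no formal charges are left on N9 and N3. C4 is now a ring methylene bonded to O2; C7 is a stereocentre bearing hydrogen, the silyloxy oxygen, N9 and C4, and the drawing gives one configuration. Counted from the separated molecules: electronic energies, gas phase, geometries from B3LYP-D3(BJ)/def2-SVP throughout. From B3LYP-D3(BJ)/def2-SVP to ωB97M-V/def2-TZVP this step's barrier goes from 25.8 kcal/mol to 31.8 kcal/mol: by +6.0 kcal/mol. The median move among 284 steps of its class computed alike is +5.4 kcal/mol; eight of ten of those steps lie between +4.5 kcal/mol and +6.1 kcal/mol: this step lies inside that span. An estimate for a next step of the class computed alike: its barrier at B3LYP-D3(BJ)/def2-SVP and the class's median on top, 0.9 kcal/mol either way, for the barrier at ωB97M-V/def2-TZVP; eight of ten or more of the counted steps bear that out. By themselves this step's two barriers differ by 6.0 kcal/mol; the sum with the median, 31.2 kcal/mol, is 0.6 kcal/mol off, within the allowance. This step is one of the 284 steps counted.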